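`Cl[CH2:9][C:8]([CH:2]=[N+:7]=[N-:5])=[O:1]`

The carbonyl carbon C8 has three neighbours: the oxygen O1, the chloromethyl carbon C9 and the diazo carbon C2, which bears one hydrogen and the nitrogen chain N7 and N5. The chlorine stands on C9, one bond away from C8 and two bonds away from C2. The reaction `Cl[CH2:9][C:8]([CH:2]=[N+:7]=[N-:5])=[O:1]>>[N:5]#[N:7].Cl[CH2:9][CH:2]=[C:8]=[O:1]` takes the diazo ketone `[N-:5]=[N+:7]=[CH:2][C:8](=[O:1])[CH2:9]Cl` to dinitrogen, `[N:5]#[N:7]`, and the ketene `[O:1]=[C:8]=[CH:2][CH2:9]Cl`. Reading the two sides against each other, C9-C2 forms, C9-C8 breaks and C2-N7 breaks, so the chloromethyl group has passed from C8 to C2 and the nitrogen pair has left. In the same step, C8-C2 rises to a double bond and N5-N7 rises to a triple bond.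

The saddle point of this step and the minima on both sides were optimised at B3LYP-D3(BJ)/def2-SVP. Every other level named here is a single point on those geometries. How high is the barrier at the level of the optimisation? What does each single point give for the same saddle point, and how far does each value lie from the first? Unless something else is named, an energy here is an electronic energy at B3LYP-D3(BJ)/def2-SVP in the gas phase, and a barrier is counted from the reactant at its lowest located minimum. The calculation assigns the step a barrier in electronic energy above the reactant at its lowest located minimum at B3LYP-D3(BJ)/def2-SVP in the gas phase that comes to 49.0 kcal/mol. The first single point supplies a barrier in electronic energy above the reactant at its lowest located minimum at B3LYP/6-31G(d)//B3LYP-D3(BJ)/def2-SVP in the gas phase that comes to 45.4 kcal/mol. A second single point keeps the basis set of the optimisation, pairs it with another functional and yields a barrier in electronic energy above the reactant at its lowest located minimum at ωB97X-D/def2-SVP//B3LYP-D3(BJ)/def2-SVP in the gas phase that comes to 49.8 kcal/mol. The third differs from the optimisation in functional and in basis set alike, and it provides a barrier in electronic energy above the reactant at its lowest located minimum at ωB97M-V/def2-TZVP//B3LYP-D3(BJ)/def2-SVP in the gas phase that comes to 38.0 kcal/mol.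

Now the two ends of the step, dinitrogen and the ketene on one side and the diazo ketone on the other. The level of the geometries assigns them a reaction energy of -22.8 kcal/mol in electronic energy between the separate, relaxed molecules of the two sides at B3LYP-D3(BJ)/def2-SVP in the gas phase. Taken in the same sequence, the first single point yields a reaction energy of -28.2 kcal/mol in electronic energy between the separate, relaxed molecules of the two sides at B3LYP/6-31G(d)//B3LYP-D3(BJ)/def2-SVP in the gas phase. The second comes out with a reaction energy of -25.5 kcal/mol in electronic energy between the separate, relaxed molecules of the two sides at ωB97X-D/def2-SVP//B3LYP-D3(BJ)/def2-SVP in the gas phase. The third gives a reaction energy of -34.3 kcal/mol in electronic energy between the separate, relaxed molecules of the two sides at ωB97M-V/def2-TZVP//B3LYP-D3(BJ)/def2-SVP in the gas phase.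

How far, then, does each barrier lie from the value at the level of the optimisation? Going from B3LYP-D3(BJ)/def2-SVP to B3LYP/6-31G(d)//B3LYP-D3(BJ)/def2-SVP, in electronic energy in the gas phase, lowers the barrier, counted from the reactant at its lowest located minimum, by 3.7 kcal/mol. For the second single point, going from B3LYP-D3(BJ)/def2-SVP to ωB97X-D/def2-SVP//B3LYP-D3(BJ)/def2-SVP, in electronic energy in the gas phase, moves the barrier, counted from the reactant at its lowest located minimum, by 0.8 kcal/mol, which counts as about the same. For the third, going from B3LYP-D3(BJ)/def2-SVP to ωB97M-V/def2-TZVP//B3LYP-D3(BJ)/def2-SVP, in electronic energy in the gas phase, lowers the barrier, counted from the reactant at its lowest located minimum, by 11.0 kcal/mol.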